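What happens to the atoms in this step, and what barrier does the calculation find for it?

Read the drawing, `C[O:7][CH:5](C)/[N:4]=[C:1](\N)O>>C[O:7][C:1](N)(O)/[N:4]=[CH:5]/C`: C1 carries an amino group and a hydroxyl group and is double-bonded to N4, while C5, on the other side of N4, carries a methyl group, one hydrogen and the methoxy oxygen O7. A class here gathers steps in which the same bonds change; in this step a carbon-oxygen bond forms, a carbon-oxygen bond breaks, a carbon-nitrogen single bond becomes a double bond and a carbon-nitrogen double bond becomes a single bond; its fellow members are steps that start from one molecule, from a public data set, recomputed here. The class takes in which changing bonds share an atom and leaves out all else in a structure; in size the members go up to 9 non-hydrogen atoms.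

The reactant is one open chain with no ring in it, and N4 is the link between its two reacting carbons. C1 has three neighbours, and all three are heteroatoms. C5 has four neighbours, and O7 is the one that carries a methyl group of its own. The methoxy group is what changes carbon, from C5 to C1, across N4. C1-O7 forms and C5-O7 breaks. C1-N4 drops to a single bond, and C5-N4 rises to a double bond. At the saddle point C1, N4, C5 and O7 make up a ring of four atoms. New in the product `C/[CH:5]=[N:4]/[C:1](N)(O)[O:7]C` is a C1 with four single bonds, to the methoxy oxygen, the hydroxyl oxygen, the amino nitrogen and N4, and a C5 that bears its methyl group and one hydrogen beside the double bond to N4.

Measured from the minimum at the reactant end of the path, the two barriers share one level, B3LYP-D3(BJ)/def2-SVP in the gas phase, which also gave geometries and harmonic frequencies; in this class one molecule passes through the saddle point. Vibrations keep half a quantum each even at absolute zero: the zero-point energy; its change on the way to the saddle point goes into the barrier. For this step the calculation gives 54.0 kcal/mol in electronic energy and 51.0 kcal/mol with zero-point energy: its correction is -3.0 kcal/mol. 66 of this class's steps give a median correction of -2.2 kcal/mol; their middle four fifths span -2.8 kcal/mol to -1.3 kcal/mol; the step told here lies under that range. A margin of 0.9 kcal/mol around the electronic barrier less 2.2 kcal/mol took in at least four in five of these steps: keep it for a further step. On this step the rule predicts 51.8 kcal/mol, the calculation finds 51.0 kcal/mol, 0.8 kcal/mol away, inside the margin; the margin is the greater distance from the median to an end of the range, so a step past the end nearer the median may still fall inside it.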